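I start with the drawing: `Clc1ccccc1[N:5]=[N+:7]=[N-:2].CN(C)[CH:3]=[CH2:8]>>CN(C)[C@@H:3]1[N:5](c2ccccc2Cl)[N:7]=[N:2][CH2:8]1`. I look at the atoms that must react. C3 carries the dimethylamino group. C8 is a bare methylene end, joined to C3 by the double bond. N5 carries the chlorophenyl ring, with its chlorine on the ring carbon next to the one bonded to N5. N7 sits in the middle of the nitrogen chain. N2 is the free end of that chain and carries nothing.

The step drawn here, read from left to right, is a 1,3-dipolar cycloaddition of an azide to an alkene. Partner A is `[N-:2]=[N+:7]=[N:5]c1ccccc1Cl`, which bears N2, N5 and N7, and partner B is `[CH2:8]=[CH:3]N(C)C`, which bears C3 and C8.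

Now I list the changes. Two bonds form, N5-C3 and N2-C8. N5-N7 drops to a single bond. C3-C8 drops to a single bond. The product is a ring of five atoms, `CN(C)[C@H:3]1[CH2:8][N:2]=[N:7][N:5]1c1ccccc1Cl`. I note that C3 ends up beside N5, and C8 beside N2.

The forecaster reasoned that the nitrogen lone pair on C3 would polarize the alkene. It thought that C8 would attack N2. The forecaster concluded that N2-C8 would be further along than N5-C3 at the saddle point. It reasoned that the chlorophenyl ring on N5 would slow the bond at C3 even more. One would expect N2-C8 to be the shorter of the two forming bonds there. The forecaster thought that the amino group would lower the barrier. It reasoned that distorting partner A and losing the conjugation of partner B would still cost energy.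

Now I go to the saddle point. How long are the two forming bonds? The optimised structure has 2.44 Å for N5-C3 and 1.98 Å for N2-C8 at the transition state. The forecast of 2.55 Å for N5-C3 proved 0.11 Å too long, which counts as a hit. On the methylene side, the forecast of 1.97 Å for N2-C8 proved 0.01 Å too short, which counts as a hit.

I need a measure next. The charges are IAO charges and the bond orders are of Wiberg's kind, in the IAO basis, at B3LYP-D3(BJ)/def2-SVP. How far has each bond come? N5-C3 has made 18% of its change in bond order at the transition state. N2-C8 has made 47% of its change in bond order. On the new bonds I read an N5-C3 bond order of 0.16 and an N2-C8 bond order of 0.47. The old ones show an N5-N7 bond order of 1.34 and a C3-C8 bond order of 1.40. The blind forecast that N2-C8 would be further along than N5-C3 at the transition state holds: N2-C8 is further along than N5-C3 at the transition state. For the sequence, along the path N2-C8 changes before N5-C3. Where does this point lie on the path? The saddle point is early, and along the path the bonds change in one stage.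

Which way does charge move? Partner B has given up 0.32 e of charge at the transition state, and partner A has taken up 0.32 e of charge at the transition state.

Now the height. The level is ωB97M-V/def2-TZVP//B3LYP-D3(BJ)/def2-SVP in the gas phase, the energies are given in electronic energy and a barrier is counted from the separated molecules, unless something else is named. The calculation gives a barrier that comes to 12.1 kcal/mol above the separated molecules, in electronic energy at ωB97M-V/def2-TZVP//B3LYP-D3(BJ)/def2-SVP in the gas phase. The blind forecast of 16.0 kcal/mol for the barrier in electronic energy above the separated molecules at ωB97M-V/def2-TZVP//B3LYP-D3(BJ)/def2-SVP in the gas phase proved 3.9 kcal/mol too high. What does bending each partner cost? The 24.0 kcal/mol of electronic energy to distort partner A, the 6.7 kcal/mol of electronic energy to distort partner B and the electronic interaction energy of -25.1 kcal/mol between them add up to the barrier of 5.6 kcal/mol in electronic energy above the separated molecules at B3LYP-D3(BJ)/def2-SVP in the gas phase. The step then ends with a -30.7 kcal/mol reaction energy between the separate, relaxed molecules of the two sides, in electronic energy at ωB97M-V/def2-TZVP//B3LYP-D3(BJ)/def2-SVP in the gas phase.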